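The bonds that have to be made, and those that have to give up order, are named by the labels of the reaction as drawn: `C=CC[N+:5](=[CH2:9])[O-:7].Br[C:1]#[CH:3]>>C=CC[N:5]1[CH2:9][C:1](Br)=[CH:3][O:7]1`. The step drawn here, read from left to right, is a 1,3-dipolar cycloaddition of a nitrone to an alkyne.

The nitrone `C=CC[N+:5](=[CH2:9])[O-:7]` has three reacting atoms in a row: the methylene carbon C9, the nitrogen N5 and the oxygen O7. N5 is doubly bonded to C9 and singly bonded to O7, and it bears the formal positive charge; O7 bears the formal negative charge. C9 carries two hydrogens and no other substituent. N5 also carries an allyl group, and the carbon-carbon double bond of that group stands outside the bonds that change. The partner `[CH:3]#[C:1]Br` is bromoacetylene, with a triple bond between C1 and C3: C1 bears the bromine and C3 bears one hydrogen.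

Two bonds form. C9-C1 is a new bond between the methylene carbon and the bromine-bearing alkyne carbon, and O7-C3 is a new bond between the nitrone oxygen and the hydrogen-bearing alkyne carbon. C9-N5 drops to a single bond, and C1-C3 drops from a triple to a double bond. N5-O7 is drawn as a single bond on both sides of the arrow. At the saddle point the reacting atoms C9, N5, O7, C3 and C1 form a ring of five atoms.

The product `C=CC[N:5]1[CH2:9][C:1](Br)=[CH:3][O:7]1` holds a new five-membered ring, closed through the two new bonds. Its double bond lies between C1, which keeps the bromine, and C3, which keeps its hydrogen; N5, which keeps the allyl group, and O7 carry no formal charge.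

On geometries from B3LYP-D3(BJ)/def2-SVP throughout: electronic energies in the gas phase, with barriers from the separated molecules. This step's barrier reads 13.3 kcal/mol at M06-2X/def2-TZVP and 12.2 kcal/mol at ωB97M-V/def2-TZVP, a move by -1.1 kcal/mol. That move has a median of -1.2 kcal/mol in its class (194 steps computed alike) and runs from -1.9 kcal/mol to -0.8 kcal/mol in eight of ten: this step lies inside that span. The barrier at M06-2X/def2-TZVP with the class's median added came within 0.7 kcal/mol of the barrier at ωB97M-V/def2-TZVP in eight of ten or more of these steps: allow for as much on a next step of the class. This step's own sum, 12.1 kcal/mol, misses its barrier at ωB97M-V/def2-TZVP by 0.1 kcal/mol: within the allowance; taken as it is, the barrier at M06-2X/def2-TZVP misses that at ωB97M-V/def2-TZVP by 1.1 kcal/mol; this step is one of the 194 steps counted.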